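Note to self: one saddle point, several numbers called the barrier, so keep them apart.

As drawn: `[n:6]1nc(cc(c1)-c1cccc(c1)OC(C)C)-c1ccccc1.[CH3:5][Br:3]>>c1(cc(ccc1)OC(C)C)-c1cc(-c2ccccc2)n[n+:6](c1)[CH3:5].[Br-:3]`

The ring of the substrate that reacts has six atoms, two of them adjacent nitrogens. N6 carries no substituent. One neighbour of N6 is the other ring nitrogen, whose carbon neighbour bears the phenyl group. The second neighbour of N6 is a ring carbon with one hydrogen, and next to that carbon stands the one bearing the aryl ring with the isopropoxy group. On the other side, C5 is a methyl carbon with Br3 on it. In the product N6 bears C5 and a formal positive charge, and bromide stands alone. So N6-C5 forms and C5-Br3 breaks.

As drawn, the step is a displacement of halide from an alkyl halide by the ring nitrogen of a pyridine-type ring.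

Open questions: how high is the saddle point, what changes with the kind of energy, and what changes with the zero of the count?

One convention for everything here: the measure is gas-phase electronic energy, from the isolated molecules, save where noted. Behind geometries and energies stands OrbMol v2 (a neural network potential).

The reference figure for this saddle point is a barrier of 25.6 kcal/mol, in electronic energy, above the separate molecules. A single initial conformer underlies the barrier.

Now the kind of energy. The treatment of low modes after Grimme gives each vibration an entropy between that of a harmonic oscillator and that of a free rotor, closer to the rotor the softer the vibration, while zero-point energy and enthalpy stay harmonic. On the scale of free energy (Grimme's treatment of low modes, 298 K, 1 atm), the barrier from the isolated molecules lies 12.3 kcal/mol above its value in electronic energy. The same saddle point then carries a barrier of 37.9 kcal/mol, in free energy, above the separate molecules.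

And from where is the barrier counted, with two partners involved? From the two partners' complex the electronic barrier is 4.8 kcal/mol higher than from the isolated molecules. Counted this way, the saddle point carries a barrier of 30.4 kcal/mol, in electronic energy, above the complex of the two partners. The free-energy counterpart is a barrier of 32.3 kcal/mol, in free energy, above the partners' complex. The potential was built to copy ωB97M-V with def2-TZVPD.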